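Look at the furan before anything else, and ask what sits on the two carbons that will react. In `CO[c:3]1o[cH:6][cH:8][cH:9]1` you find a methoxy group on C3, while C6, on the other side of the ring oxygen, bears a hydrogen. The partner is the aldehyde `CC(=O)OC[CH:1]=[O:2]`: C1 carries a hydrogen and an acetoxymethyl chain, and O2 is its carbonyl oxygen.

What happens when they meet? Here is the methoxy member as drawn: `CO[c:3]1o[cH:6][cH:8][cH:9]1.CC(=O)OC[CH:1]=[O:2]>>CO[C@:3]12O[C@H:6]([CH:8]=[CH:9]1)[C@@H:1](COC(C)=O)[O:2]2`. Two bonds form, C6-C1 and C3-O2, and the reacting atoms make a ring of six atoms at the transition state. C8-C9 rises to a double bond, and C1-O2 drops to a single bond.

Now change one thing. The other three members replace the methoxy group with a bromo, a methylthio or a chloro group: `Br[c:3]1[cH:9][cH:8][cH:6]o1`, `CS[c:3]1[cH:9][cH:8][cH:6]o1` and `Cl[c:3]1[cH:9][cH:8][cH:6]o1`. The aldehyde stays the same throughout. The varied group sits directly on C3, the reacting carbon that takes up O2. Two of the groups reach C3 through an atom that carries a methyl group, oxygen in the methoxy member and sulfur in the methylthio member. The other two are single halogen atoms.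

What would a forecaster say from these drawings alone? The forecaster reasoned that the furan would supply the filled orbital and the carbonyl group the empty one. It expected that a group enriching the ring or steadying positive character at C3 would lower the barrier. The methoxy group should be the strongest donor and should give the lowest barrier. The methylthio group should donate in the same way with poorer overlap, and it should come second. The forecaster judged that both halogens would withdraw electrons and raise the barrier. The forecaster reasoned that chlorine would pull harder on the ring than bromine, and it expected that the barrier of the chloro member would top that of the bromo member.

How high are the barriers, then? Unless something else is named, barriers are counted from the separated molecules and given in electronic energy, in the gas phase, at ωB97M-V/def2-TZVP//B3LYP-D3(BJ)/def2-SVP. The members are compared by their exo transition states, and the endo ones are left out. The blind forecast that the barriers would rise in the order the methoxy member, the methylthio member, the bromo member and the chloro member holds as far as the calculation tells them apart: in rising order of the barrier in electronic energy above the separated molecules at ωB97M-V/def2-TZVP//B3LYP-D3(BJ)/def2-SVP in the gas phase: the methoxy member, 13.5 kcal/mol; the methylthio member, 19.2 kcal/mol; the chloro member, 22.2 kcal/mol, and the bromo member, 23.2 kcal/mol, about the same. Across the four members that comes to a range of 9.7 kcal/mol between the lowest and the highest value of the barrier in electronic energy above the separated molecules at ωB97M-V/def2-TZVP//B3LYP-D3(BJ)/def2-SVP in the gas phase in the series.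

Does the reaction energy go along with the barrier here? In rising order of the reaction energy in electronic energy between the separate, relaxed molecules of the two sides at ωB97M-V/def2-TZVP//B3LYP-D3(BJ)/def2-SVP in the gas phase: the methoxy member, -7.9 kcal/mol; the chloro member, -3.4 kcal/mol, and the bromo member, -2.8 kcal/mol, about the same; the methylthio member, -1.1 kcal/mol. Among the four members, in three of the five pairs that differ in both, the lower barrier in electronic energy above the separated molecules at ωB97M-V/def2-TZVP//B3LYP-D3(BJ)/def2-SVP in the gas phase goes with the lower reaction energy between the separate, relaxed molecules of the two sides, in the other two with the higher: the two do not go one way together.

Now turn to the transition state itself. How long is C3-O2 there? In rising order of the length of C3-O2 at the transition state: the bromo member, 2.05 Å, and the chloro member, 2.05 Å, about the same; the methylthio member, 2.12 Å; the methoxy member, 2.18 Å. Among the four members, in every pair that differs in both, the lower barrier in electronic energy above the separated molecules at ωB97M-V/def2-TZVP//B3LYP-D3(BJ)/def2-SVP in the gas phase goes with the longer C3-O2 distance at the transition state.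

The other new bond is C6-C1. In rising order of the length of C6-C1 at the transition state: the methylthio member, 1.77 Å; the methoxy member, 1.82 Å, and the bromo member, 1.85 Å, and the chloro member, 1.85 Å, about the same.

How far have the two bonds come? The bond orders are of Wiberg's kind, in the IAO basis, at B3LYP-D3(BJ)/def2-SVP. The transition state is central in all four members. On average the two forming bonds stand at 46% of their change in bond order at the transition state of the methoxy member, and on average the two forming bonds stand at 52% of their change in bond order at the transition state of the methylthio member. For the two halogen members, on average the two forming bonds stand at 50% of their change in bond order at the transition state of the bromo member, and on average the two forming bonds stand at 49% of their change in bond order at the transition state of the chloro member.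

Which of the two bonds has moved further? C6-C1 is further along than C3-O2 at the transition state of the methoxy member, and C6-C1 is further along than C3-O2 at the transition state of the methylthio member. Turning to the halogens, at the transition state of the bromo member, C3-O2 is less advanced than C6-C1, and at the transition state of the chloro member, C6-C1 is further along than C3-O2.

And how evenly do the two bonds change in each member? In rising order of the synchronicity at the transition state: the methoxy member, 0.58; the methylthio member, 0.64; the bromo member, 0.72, and the chloro member, 0.72, about the same.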